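Two bonds have to be made in `Fc1c(F)c(F)c([N:5]=[N+:8]=[N-:1])c(F)c1F.NC(=O)[CH:9]=[CH2:2]>>NC(=O)[C@@H:9]1[N:1]=[N:8][N:5](c2c(F)c(F)c(F)c(F)c2F)[CH2:2]1`: N5-C2 and N1-C9, each of them new in the product. Every atom of both reactants is found again in the one product, and no bond has to break outright. What gives way is bond order: N5-N8 drops to a single bond, and C2-C9 drops to a single bond. N1-N8 is drawn as a double bond on both sides of the arrow.

Read along the azide, the chain runs from a carbon of the aromatic ring through N5 and N8 to N1. N5 carries the pentafluorophenyl group, N8 is drawn with a formal positive charge, and N1, at the terminus, is drawn with a formal negative charge. The other reactant is acrylamide: C9 bears the amide group, and C2 is the methylene end of the double bond. The labels fix which end meets which. The aryl-bearing N5 joins the methylene end C2, and the terminal N1 joins C9, the carbon with the amide group.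

The product has a ring of five atoms as drawn, running C9, N1, N8, N5, C2 and back to C9, with N1 and N8 joined by the one double bond of the ring. C9 is a stereocentre in the product as drawn, bearing the amide group, a hydrogen, N1 and C2. All of these changes belong to the same step, and at its saddle point the reacting atoms form a ring of five atoms; in the transition state the amide carbonyl group is s-cis to the reacting C2-C9 double bond.

The drawn structures stop there: they name the atoms and bonds involved and carry no energy. How high is the barrier of this step, and how far does its value differ from one calculation to the next?

Each number in a solvent rests on single points at the gas-phase geometries, in electronic energy at B3LYP-D3(BJ)/def2-SVP, and is set against the gas phase; the barrier is counted from the complex of the two partners; up to 0.5 kcal/mol counts as about the same. For this ring closure, the calculation gives a barrier of 18.5 kcal/mol in the gas phase. The conductor-like model lowers the barrier by 1.0 kcal/mol in acetonitrile and lowers it by 0.6 kcal/mol in toluene. SMD lowers the barrier by 2.0 kcal/mol in acetonitrile and lowers it by 1.7 kcal/mol in toluene. Between the conductor-like model and SMD the barrier differs most for toluene: by 1.1 kcal/mol, SMD's being the lower. The charges are IAO charges. The labelled atoms are N5, N8 and N1 of the azide chain with C2 and C9 of the alkene: at them N5-C2 forms, N1-C9 forms, N5-N8 drops to a single bond and C2-C9 drops to a single bond, while N1-N8 is drawn double on both sides. Signs aside, the labelled atoms bear 0.27 e less charge at the transition state than at the reactant end of the path. In every 100 steps computed alike whose labelled atoms bear over 0.10 e less charge, signs aside, at the transition state, acetonitrile in the conductor-like model lowers the barrier in 31, raises it in 33 and leaves it about the same in 36: this step belongs to the 31 with the lower barrier; in SMD acetonitrile lowers this step's barrier.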